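Note to self: start at the reactant end of the path, with the open chain `C/[CH:3]=[CH:5]/[CH-:1][N+:2](C1OCCO1)=[CH2:8]`. Read it from the methyl end. C3 carries the methyl group and one hydrogen, and it is double-bonded to C5. C5 is single-bonded to C1. C1 has the formal negative charge and is bonded to N2, which has the formal positive charge. N2 is double-bonded to C8, a methylene carbon with two hydrogens. The third neighbour of that nitrogen is a saturated substituent. That substituent is a five-membered ring of three carbons and two oxygens, attached through the carbon between the two oxygens. So the reacting chain runs C3, C5, C1, N2, C8, with the methyl group at one end and the methylene at the other.

Now the other side: `C[C@H:3]1[CH2:8][N:2](C2OCCO2)[CH:1]=[CH:5]1`. This structure has two five-membered rings joined by a single bond, and it carries no formal charges. The new ring holds one nitrogen and four carbons. Its members, in order, are C3, C8, N2, C1 and C5. C3 now has four different neighbours, so it is a stereocentre. The ring with the two oxygens comes through as drawn.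

The step drawn here, read from left to right, is a 1,5-electrocyclisation of a C-vinyl azomethine ylide.

Comparing the two drawings, bond by bond: C8-C3 forms. C1-C5 rises to a double bond. N2-C8 drops to a single bond. C5-C3 drops to a single bond.

Conventions for these notes: bond orders are Wiberg bond orders in the IAO basis. Also, unless the sentence names something else, read every energy as electronic energy at B3LYP-D3(BJ)/def2-SVP in the gas phase and every barrier as measured from the minimum at the reactant end of the path.

The two atoms to watch along the path are C8 and C3. At 25% of the stretch of the path in which the bonds change, the electronic energy at B3LYP-D3(BJ)/def2-SVP in the gas phase is 9.3 kcal/mol above the minimum at the reactant end of the path, with C8-C3 at 2.66 Å (bond order 0.31).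

Where does the transition state lie? 38% of the stretch of the path in which the bonds change lies before the transition state.

How high is that saddle point? The calculation puts the climb at a barrier that comes to 10.2 kcal/mol in electronic energy above the minimum at the reactant end of the path at B3LYP-D3(BJ)/def2-SVP in the gas phase. Right beside it stands a barrier that comes to 8.5 kcal/mol in electronic energy above the minimum at the reactant end of the path at ωB97M-V/def2-TZVP//B3LYP-D3(BJ)/def2-SVP in the gas phase.

How far has C8-C3 come at the transition state? At the transition state the forming bond stands at 31% of its change in bond order; under 40% counts as early and over 60% as late, so it is early; the per cent of the stretch measures something else, the place on the way.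

Past the saddle point, stay on C8 and C3. At 96% of the stretch of the path in which the bonds change, the electronic energy at B3LYP-D3(BJ)/def2-SVP in the gas phase is 18.8 kcal/mol below the minimum at the reactant end of the path, with C8-C3 at 1.74 Å (bond order 0.94).

The point at 96% of that stretch is not the path's end: its energy stands 21.1 kcal/mol above the minimum at the product end of the path. The calculation gives a reaction energy that comes to -39.9 kcal/mol in electronic energy between the minima at the two ends of the path at B3LYP-D3(BJ)/def2-SVP in the gas phase.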